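Let us put on the board what the forecaster had in front of it: `c1(-c2cc3cc([C:2]([O-:9])=O)oc3cc2)c(ccc(c1)OC(F)(F)F)F.C[CH2:4][Br:7]>>[CH2:4](C)[O:9][C:2](c1cc2cc(ccc2o1)-c1c(F)ccc(OC(F)(F)F)c1)=O.[Br-:7]`. It had these structures, the bonds that change, the level and the medium, and it had no number from the calculation. On the left, O9 is bonded to C2 and bears the formal negative charge, while C4 is the methylene carbon of the bromoethane, bonded to Br7. Two bonds change as drawn: O9-C4 forms and C4-Br7 breaks. The drawing shows a substitution of halide by a carboxylate.

Now we follow the forecaster's thinking. The forecaster reasoned that the ion and the polar bromoethane would attract each other, and that the electronic energy of the transition state should lie close to that of the separated partners. The forecaster reasoned that a charge shared between two oxygens would make the carboxylate a modest nucleophile. It thought that the fused ring system and its aryl ring would spread the charge further and weaken the nucleophile slightly, but it was mistaken about the spreading: the rings stabilise the carboxylate's charge by induction and polarisation, and cannot share it by resonance. The methyl group on C4 was expected to add a small penalty. Joining two species into one should cost free energy as well, and the forecaster reasoned that this cost would belong in the barrier.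

For the lengths, the forecaster expected bromide to be the more stable anion and expected a strong ester carbon-oxygen bond to be gained. It reasoned that this would favour a somewhat early transition state, while the weak nucleophile would push against it. The forecaster expected C4-Br7 to be stretched and O9-C4 to remain long at the transition state.

Now we turn to the calculation.

Energies and geometries rest on OrbMol v2 (a neural network potential). Barriers count from the separated molecules, as gas-phase free energy (1 atm, 298 K, Grimme's treatment of low modes), unless noted.

How high is the step? We write a barrier of 20.1 kcal/mol on the board. The blind forecast of 14.0 kcal/mol for the barrier lay 6.1 kcal/mol too low. For the step as a whole, we note a reaction energy that comes to 7.9 kcal/mol between the separate, relaxed molecules of the two sides. The path was followed from a single starting conformer.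

Let us look next at the electrons. GFN2-xTB yielded charges and Wiberg bond orders. The substrate has given up charge at the saddle point, and the bromoethane has taken up charge at the transition state. At the saddle point we read a bond order of 0.46 for C4-Br7 at the transition state and a bond order of 0.35 for O9-C4. Beside them we place a bond order of 1.31 for C2-O9.

Now the lengths. The board gets C4-Br7 measuring 1.98 Å at the path's reactant end and C4-Br7 measuring 2.56 Å in the transition state. The guess of 2.40 Å for C4-Br7 turned out 0.16 Å too short.

One bond remains. We write down O9-C4 measuring 1.45 Å at the path's end, and next to it O9-C4 measuring 1.97 Å in the transition state. The guess of 2.05 Å for O9-C4 turned out 0.08 Å too long. The potential stands in for ωB97M-V/def2-TZVPD. The uphill reaction energy belongs to the gas phase, where nothing solvates the small halide ion; in a polar solvent such an alkylation as a rule runs downhill.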